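`[OH:8][CH2:4][CH2:3][CH3:7]`

Six atoms make up the ring in which everything happens at the saddle point: H8, O8, C4, C3, C7 and H7. Read round that ring in the starting alcohol `[OH:8][CH2:4][CH2:3][CH3:7]` and the chain is plain enough. H8 sits on the oxygen O8, O8 is bonded to the methylene carbon C4, C4 to C3, C3 to C7, and H7 is one of the hydrogens on the terminal carbon C7. The only link missing from the ring is the one between the two hydrogens.

The whole step is `[OH:8][CH2:4][CH2:3][CH3:7]>>[CH2:7]=[CH2:3].[O:8]=[CH2:4].[H][H]`. Three bonds break: O8-H8 breaks, C3-C4 breaks, and C7-H7 breaks. One bond forms: H7-H8 forms, and the pair leaves as `[H][H]`. Of what remains, C7-C3 rises to a double bond, giving `C=C`, and C4-O8 rises to a double bond, giving `C=O`. One molecule becomes three fragments, and every atom of the ring changes a partner or a bond order.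

As someone who makes compounds and only reads calculations, I want to know two things. How high is the barrier for taking the chain apart in this way? And how far does the answer depend on the level that is asked? The saddle point and the minima on both sides of it were optimised at B3LYP-D3(BJ)/def2-SVP; every other level is a single point on those structures.

A convention is needed before any energy: what follows is electronic energy at B3LYP-D3(BJ)/def2-SVP in the gas phase wherever nothing else is named, with each barrier counted from the minimum at the reactant end of the path.

The shifts come before the barriers. For the dispersion correction alone, at B3LYP-D3(BJ)/def2-SVP, in electronic energy, the D3(BJ) dispersion term lowers the barrier, counted from the minimum at the reactant end of the path, by 1.3 kcal/mol. Going on to a different level with the triple-zeta basis set, in electronic energy in the gas phase, the change from B3LYP-D3(BJ)/def2-SVP to M06-2X/def2-TZVP//B3LYP-D3(BJ)/def2-SVP raises the barrier, counted from the minimum at the reactant end of the path, by 7.9 kcal/mol. For the last level on offer, in electronic energy in the gas phase, the change from B3LYP-D3(BJ)/def2-SVP to ωB97M-V/def2-TZVP//B3LYP-D3(BJ)/def2-SVP raises the barrier, counted from the minimum at the reactant end of the path, by 8.2 kcal/mol.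

Now the barriers themselves, in the same order. At the geometry's own level the calculation finds an 83.9 kcal/mol barrier in electronic energy above the minimum at the reactant end of the path at B3LYP-D3(BJ)/def2-SVP in the gas phase. With the dispersion term left out, the step has an 85.2 kcal/mol barrier in electronic energy above the minimum at the reactant end of the path at B3LYP/def2-SVP//B3LYP-D3(BJ)/def2-SVP in the gas phase. The next single point yields a 91.8 kcal/mol barrier in electronic energy above the minimum at the reactant end of the path at M06-2X/def2-TZVP//B3LYP-D3(BJ)/def2-SVP in the gas phase. The final one comes out as a 92.1 kcal/mol barrier in electronic energy above the minimum at the reactant end of the path at ωB97M-V/def2-TZVP//B3LYP-D3(BJ)/def2-SVP in the gas phase.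

What does the fragmentation cost from end to end? The geometry's own level puts it at a 54.8 kcal/mol reaction energy in electronic energy between the minima at the two ends of the path at B3LYP-D3(BJ)/def2-SVP in the gas phase. The dispersion-free single point has a 53.6 kcal/mol reaction energy in electronic energy between the minima at the two ends of the path at B3LYP/def2-SVP//B3LYP-D3(BJ)/def2-SVP in the gas phase. Then there is a 56.9 kcal/mol reaction energy in electronic energy between the minima at the two ends of the path at M06-2X/def2-TZVP//B3LYP-D3(BJ)/def2-SVP in the gas phase. The series closes with a 56.0 kcal/mol reaction energy in electronic energy between the minima at the two ends of the path at ωB97M-V/def2-TZVP//B3LYP-D3(BJ)/def2-SVP in the gas phase.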